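`CO[Si](OC)(OC)[C:2]([S:9][CH2:1][CH:6]=[CH2:8])=[CH2:3]`

The trimethoxysilyl group sits on C2, the vinyl carbon that also carries S9. C3 is the methylene end of that double bond. S9 holds the allyl chain through C1, and the chain runs on to C6 and the terminal methylene C8. As drawn, the step is `CO[Si](OC)(OC)[C:2]([S:9][CH2:1][CH:6]=[CH2:8])=[CH2:3]>>CO[Si](OC)(OC)[C:2](=[S:9])[CH2:3][CH2:8][CH:6]=[CH2:1]`

Reading across the arrow, C3-C8 forms and S9-C1 breaks in the same step. On paper, C2-S9 rises to a double bond, C1-C6 rises to a double bond, and C3-C2 and C6-C8 each drop to a single bond. The step drawn here, read from left to right, is a Claisen-type [3,3]-sigmatropic rearrangement of an allyl vinyl or allyl aryl ether, sulfide or amine. In the calculation, the six reacting atoms lie in a chair at the transition state.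

From these structures, the forecaster reasoned that the silyl group on C2 should change the energies only slightly. The forecaster argued that sulfur would make the breaking bond longer and weaker, and that this should ease the barrier somewhat. The forecaster also reasoned that the new carbon-sulfur pi bond would be weak, so that the step should run only mildly downhill.

Now for the energies. Unless the sentence names something else, read every energy as electronic energy at ωB97M-V/def2-TZVP on geometries from B3LYP-D3(BJ)/def2-SVP in the gas phase and every barrier as measured from the reactant at its lowest located minimum.

The climb to the saddle point comes to a 23.9 kcal/mol barrier above the reactant at its lowest located minimum, in electronic energy at ωB97M-V/def2-TZVP//B3LYP-D3(BJ)/def2-SVP in the gas phase. On the height of that climb, the blind forecast of 28.0 kcal/mol for the barrier in electronic energy above the reactant at its lowest located minimum at ωB97M-V/def2-TZVP//B3LYP-D3(BJ)/def2-SVP in the gas phase was 4.1 kcal/mol too high.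

Zero-point energy in the count gives a 23.6 kcal/mol barrier above the reactant at its lowest located minimum, in electronic energy with zero-point energy at ωB97M-V/def2-TZVP//B3LYP-D3(BJ)/def2-SVP in the gas phase. The enthalpy of activation is the heat that the molecules must take up in going from the reactant to the transition state, with their vibrations and thermal motion counted in. That heat term stands at a 23.0 kcal/mol barrier above the reactant at its lowest located minimum, in enthalpy at ωB97M-V/def2-TZVP//B3LYP-D3(BJ)/def2-SVP in the gas phase. Free energy brings a 24.2 kcal/mol barrier above the reactant at its lowest located minimum, in free energy (harmonic, 1 atm) at ωB97M-V/def2-TZVP//B3LYP-D3(BJ)/def2-SVP in the gas phase. The low-mode treatment gives a 24.2 kcal/mol barrier above the reactant at its lowest located minimum, in free energy (low modes after Grimme, 1 atm) at ωB97M-V/def2-TZVP//B3LYP-D3(BJ)/def2-SVP in the gas phase. A change of standard state gives a 24.2 kcal/mol barrier above the reactant at its lowest located minimum, in free energy (harmonic, 1 M) at ωB97M-V/def2-TZVP//B3LYP-D3(BJ)/def2-SVP in the gas phase, and both changes at once give a 24.2 kcal/mol barrier above the reactant at its lowest located minimum, in free energy (low modes after Grimme, 1 M) at ωB97M-V/def2-TZVP//B3LYP-D3(BJ)/def2-SVP in the gas phase.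

All of these figures share one zero, the reactant at its lowest located minimum. A second starting point exists, and the count from it is a 23.7 kcal/mol barrier above the minimum at the reactant end of the path, in electronic energy at ωB97M-V/def2-TZVP//B3LYP-D3(BJ)/def2-SVP in the gas phase.

Last comes where the step leads. The step ends at a -1.9 kcal/mol reaction energy between the reactant and the product, each at its lowest located minimum, in electronic energy at ωB97M-V/def2-TZVP//B3LYP-D3(BJ)/def2-SVP in the gas phase. The blind forecast of -4.0 kcal/mol for the reaction energy in electronic energy between the reactant and the product, each at its lowest located minimum at ωB97M-V/def2-TZVP//B3LYP-D3(BJ)/def2-SVP in the gas phase was 2.1 kcal/mol too low. The path itself shows a -2.1 kcal/mol reaction energy between the minima at the two ends of the path, in electronic energy at ωB97M-V/def2-TZVP//B3LYP-D3(BJ)/def2-SVP in the gas phase. The calculation also has a -4.6 kcal/mol reaction energy between the minima at the two ends of the path, in electronic energy at B3LYP-D3(BJ)/def2-SVP in the gas phase.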